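In `O=CN[CH2:7][C:2]#[N:8]>>O=CN[CH2:7][N+:8]#[C-:2]` the bond to be made is C7-N8 and the bond to be broken is C7-C2. A carbon-nitrogen bond forms and a carbon-carbon bond breaks: this step and the other members of its class, steps that start from one molecule, taken from two public data sets and computed anew, share this pattern of bonds. The sorting looks at the changing bonds and at which of them share an atom, at nothing beyond in the molecule; the members hold up to 10 non-hydrogen atoms.

What is the reactant? `[N:8]#[C:2][CH2:7]NC=O` is a formamide: a formyl group, its carbon double-bonded to oxygen and carrying one hydrogen, stands on a nitrogen that also bears one hydrogen and the methylene carbon C7. C7 has two hydrogens, and its fourth bond runs to C2, the carbon of a cyano group. C2 is triple-bonded to the terminal nitrogen N8. Neither C2 nor N8 carries a hydrogen, and every atom of the reactant is drawn without a formal charge.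

Which atoms react? There are three, C7, C2 and N8, and they stand in one chain, with C7 bonded to C2 and C2 bonded to N8. The two changing bonds share C7, which also carries the amide nitrogen and two hydrogens. Their other ends, C2 and N8, are bonded to each other.

What is new in the product? `[C-:2]#[N+:8][CH2:7]NC=O` is an isocyanide. C7 is now bonded to N8, which bears a formal positive charge, and C2 has become the terminal atom, with a formal negative charge.

B3LYP-D3(BJ)/def2-SVP for energies, geometries and harmonic frequencies alike, an ideal gas at 298.15 K and 1 atm; in this class one molecule passes through the saddle point, and barriers count from the minimum at the reactant end of the path. To reach a free energy of activation the electronic barrier is corrected for zero-point energy, for thermal enthalpy and, through minus the temperature times its change, for entropy. This step's barrier goes from 57.8 kcal/mol in electronic energy to 56.3 kcal/mol in free energy: by -1.5 kcal/mol. 250 of this class's steps give a median correction of -2.0 kcal/mol; their middle four fifths span -3.3 kcal/mol to -1.3 kcal/mol; the step told here lies inside that range. An estimate for a further step of the class: its electronic barrier with 2.0 kcal/mol taken off, give or take 1.3 kcal/mol; at least four counted steps in five bear that out. The rule's answer for this step is 55.8 kcal/mol, the calculated barrier 56.3 kcal/mol; they part by 0.5 kcal/mol: inside the margin.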